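Let me start with what is drawn. One molecule is `[CH2:8]=[CH:1][CH:7]=[CH2:5]`, a chain of four carbons with two double bonds. Its ends, C8 and C5, are plain methylene groups. The other is `C/[N:6]=[CH:4]/C1OCCO1`. I see a double bond between C4 and N6. N6 carries a methyl group. C4 carries one hydrogen and a dioxolane ring, attached through the ring carbon that stands between the two oxygens.

The product as drawn is `C[N:6]1[CH2:5][CH:7]=[CH:1][CH2:8][C@@H:4]1C1OCCO1`. I compare the labels atom by atom. Two bonds form: C8-C4 and C5-N6. C4-N6 drops to a single bond. C8-C1 and C7-C5 drop to single bonds as well. C1-C7 rises to a double bond. At the transition state the reacting atoms form a ring of six atoms.

Where is the fork, then? Both paths make these same bonds and reach this same product. They differ by name: one is endo, the other exo.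

From the structures the forecaster reasoned that neither group on the imine extends its pi system. The forecaster reasoned that the endo and exo choice came down to which group lay beneath the diene. On the endo path the dioxolane ring would lie there, and it would press on C1 and C7. On the exo path the methyl group would take that place. The forecaster judged that a five-membered ring with two oxygens was larger than a methyl group. The forecaster expected that the exo path would have the lower barrier. It thought that the methyl group would carry some cost of its own, and that this would keep the gap down.

Here the level is ωB97M-V/def2-TZVP//B3LYP-D3(BJ)/def2-SVP in the gas phase, energies are told in electronic energy and a barrier is measured from the separated molecules, save where something else is named. On the order of the two barriers, the blind forecast that the exo path would have the lower barrier holds: the barrier in electronic energy above the separated molecules at ωB97M-V/def2-TZVP//B3LYP-D3(BJ)/def2-SVP in the gas phase on the endo path, 25.8 kcal/mol, is higher than that on the exo path, 21.6 kcal/mol. The blind forecast of 1.5 kcal/mol for the gap by which the exo path would lie below the other, both barriers taken in electronic energy above the separated molecules at ωB97M-V/def2-TZVP//B3LYP-D3(BJ)/def2-SVP in the gas phase, came out 2.7 kcal/mol too small.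

Now I set the two paths side by side. In the calculation, the exo path is favoured over the endo path, of the paths computed, and the barrier in electronic energy above the separated molecules at ωB97M-V/def2-TZVP//B3LYP-D3(BJ)/def2-SVP in the gas phase of the exo path lies 4.2 kcal/mol below that of the endo path. A second pair of barriers stands beside these: the barrier in electronic energy above the separated molecules at B3LYP-D3(BJ)/def2-SVP in the gas phase on the endo path, 18.2 kcal/mol, is higher than that on the exo path, 13.6 kcal/mol.

What do the two paths share? I take the whole change from the separate molecules to the product. The calculation has it that the reaction energy in electronic energy between the separate, relaxed molecules of the two sides at ωB97M-V/def2-TZVP//B3LYP-D3(BJ)/def2-SVP in the gas phase on the endo path, -35.5 kcal/mol, and that on the exo path, -35.5 kcal/mol, are about the same.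

Next I look inside the two transition states. The bond orders are of Wiberg's kind, in the IAO basis and the charges are IAO charges, at B3LYP-D3(BJ)/def2-SVP. Where do they stand on the way to the product? The transition state is early in both paths. Then I check the progress of the forming bonds and the charges at C5 and C4. The two paths are about the same in the mean share of their change in bond order that the two forming bonds have made, the charge on C5 and the charge on C4, all at the transition state.

What differs between them? I begin with the balance of the two new bonds. At the endo transition state, C8-C4 and C5-N6 are about equally far along. I put a synchronicity of 0.95 at the endo transition state next to a synchronicity of 0.90 at the exo transition state.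

Now the charges on the remaining atoms. The calculation puts a charge of -0.29 e on C8 at the endo transition state and a charge of -0.31 e on C8 at the exo transition state. N6 is the next atom I read. The charge on N6 at the exo transition state, -0.25 e, is more positive than that at the endo transition state, -0.29 e.

Does the charge on N6 at the transition state go along with the barrier here?

In this pair the lower barrier in electronic energy above the separated molecules at ωB97M-V/def2-TZVP//B3LYP-D3(BJ)/def2-SVP in the gas phase goes with the less negative charge on N6 at the transition state.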